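The structures on the page are `c1(OC)c[c:5]([cH:6][c:8](c1)[C@H]1C(=C(Oc2c1ccc(OC)c2)N)C#N)OC.[CH3:3]>>O1C(N)=C(C#N)[C@H]([C:8]2C=C(C=[C:5](OC)[C@H:6]2[CH3:3])OC)c2ccc(cc12)OC`. The forecaster thought at once of C6 changing from a planar ring carbon into a tetrahedral one. It reasoned that the ring would become a cyclohexadienyl radical. In kind, the step is an addition of a small carbon radical to a ring carbon of a six-membered aromatic ring. The forecaster reasoned that the new bond would be worth far more than the aromatic stabilisation lost. It expected a moderately exothermic step, and it pictured an early transition state with the methyl radical held at long range from C6. The forecaster judged that the groups flanking C6 would resist the approaching radical only slightly. It expected the unpaired electron of the adduct to spread over the positions ortho and para to C6, and it thought that the groups there would each give modest stabilisation. Polar help should be weak. Attraction to the large substrate should help a little. The forecaster concluded that these small effects would roughly cancel. It expected the forming C6-C3 bond to be long at such an early transition state.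

In the reactant C6 bears a hydrogen and lies between C8, which carries the bicyclic substituent, and C5, which carries a methoxy group. In the product C6 bears that hydrogen and the methyl carbon C3. The new bond is C6-C3, and C6-C8 and C5-C6 each drop to a single bond. The drawn product places the unpaired electron on C8.

The zero is the separate molecules, in gas-phase electronic energy. Structures and energies rest on a neural network potential named OrbMol v2. The computation gives a 7.1 kcal/mol barrier. The blind guess of 8.5 kcal/mol for the barrier proved 1.4 kcal/mol too high. The step as a whole has a -18.4 kcal/mol reaction energy between the isolated, relaxed molecules of both sides. The barrier belongs to a single initial conformer.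

Geometry is the remaining question. The ring bond toward the substituted carbon appears as C6-C8 at 1.38 Å at the start of the path, C6-C8 at 1.41 Å in the transition structure and C6-C8 at 1.51 Å at the end of the path. The ring bond toward the methoxy-bearing carbon appears as C5-C6 at 1.40 Å in the path's first minimum, C5-C6 at 1.42 Å in the transition state and C5-C6 at 1.50 Å at the product end. The new bond to the methyl carbon has C6-C3 at 1.55 Å at the path's end and C6-C3 at 2.19 Å at the saddle. The forecast of 2.29 Å for C6-C3 turned out 0.10 Å too long. The potential was built to copy ωB97M-V/def2-TZVPD. The energy of the separated reactants was raised by four tenths of a kcal/mol, a shift fitted to DFT on like steps.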